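Question: for the rearrangement `C[c:9]1[c:8](C)[nH][c:4](=O)[nH:3]1>>[H]/[N:3]=[C:9](\C)[C:8]1(C)N[C:4]1=O`, how high is the barrier, and what does a change of level do to that number when the geometries stay as they are?

The bonds come from the drawn structures. C4-C8 forms, and N3-C4 breaks. N3-C9 rises to a double bond, and C9-C8 drops to a single bond. The reactant `C[c:9]1[nH:3][c:4](=O)[nH][c:8]1C` is a ring of five atoms that carries a carbonyl group at C4, flanked by two nitrogen atoms, and a methyl group on each of C8 and C9. In the product `[H]/[N:3]=[C:9](\C)[C:8]1(C)N[C:4]1=O` the carbonyl carbon C4 is joined to C8 and to the unlabelled nitrogen, so these three atoms make up a ring of three. N3 has left C4 and stands outside that small ring as an imine nitrogen on C9, which keeps its methyl group. At the saddle point the reacting atoms N3, C4, C8 and C9 form a ring of four atoms.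

The saddle point and the minima on both sides of it were optimised at B3LYP-D3(BJ)/def2-SVP in the gas phase; each of the other levels is a single point on those geometries. Two things are open. What does the dispersion term do to the barrier? What does the step to a different level do to it?

A convention is needed before any energy: what follows is electronic energy at B3LYP-D3(BJ)/def2-SVP in the gas phase wherever nothing else is named, with each barrier counted from the minimum at the reactant end of the path.

The shifts are taken in turn, beginning with the dispersion term: at B3LYP-D3(BJ)/def2-SVP, in electronic energy, the D3(BJ) dispersion term moves the barrier, counted from the minimum at the reactant end of the path, by 0.3 kcal/mol, which counts as about the same. Then comes the change of level on the same set of geometries: in electronic energy in the gas phase, the change from B3LYP-D3(BJ)/def2-SVP to ωB97M-V/def2-TZVP//B3LYP-D3(BJ)/def2-SVP lowers the barrier, counted from the minimum at the reactant end of the path, by 1.3 kcal/mol.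

With the shifts stated, the remaining question is how high the barrier itself stands at each of the three levels. The answer of the calculation is that, on the geometries optimised at B3LYP-D3(BJ)/def2-SVP, the saddle point's and those of the minima on both sides, the barrier in electronic energy above the minimum at the reactant end of the path in the gas phase comes to 86.1 kcal/mol at B3LYP-D3(BJ)/def2-SVP, 86.4 kcal/mol at B3LYP/def2-SVP and 84.7 kcal/mol at ωB97M-V/def2-TZVP.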